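`N#Cc1cccc([C:1]#[N+:2][N-:9][C:4](C2CC2)=[O:6])c1`

My job is the bonds: C1-O6 and whatever else changes between the two ends of this drawing: `N#Cc1cccc([C:1]#[N+:2][N-:9][C:4](C2CC2)=[O:6])c1>>N#Cc1cccc(-[c:1]2[n:2][n:9][c:4](C3CC3)[o:6]2)c1`. C1-O6 forms. It is the one new link, and no bond breaks outright. C4-O6 drops to a single bond. N9-C4 rises to a double bond. C1-N2 is drawn triple on the left and sits inside the ring on the right. The step drawn here, read from left to right, is a ring closure of an N-acyl nitrile imine to a 1,3,4-oxadiazole.

Now the neighbours. C1 carries an aryl ring with a cyano group on it. C4 carries a cyclopropyl group. The chain runs C1, N2, N9, C4, O6, so joining its two ends closes the ring. The product ring has five atoms.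

I fix my terms before going on: the bond orders are of Wiberg's kind, in the IAO basis and the charges are IAO charges, at B3LYP-D3(BJ)/def2-SVP. Now my questions. How close do C1 and O6 come at the saddle point? How far has each bond travelled there? Does charge shift on the two ends? How high is the climb, and where does the step end?

I go to the saddle point. The optimised structure has C1-O6 measuring 2.32 Å at the transition state. I set beside it the closed ring, with C1-O6 measuring 1.37 Å at the product end of the path. Next, the bond orders. The new link stands at a bond order of 0.21 for C1-O6 at the transition state. C1-O6 stands at 16% of its change in bond order. Around it I read a bond order of 1.17 for N9-C4, a bond order of 2.19 for C1-N2 and a bond order of 1.63 for C4-O6. So I can place the saddle point on the path. The transition state is early. Along the path the bonds change in one stage.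

I read the charges in pairs, one atom at a time. The carbon end has a charge of 0.09 e on C1 at the reactant end of the path and a charge of 0.17 e on C1 at the transition state. The oxygen end has a charge of -0.47 e on O6 at the reactant end of the path and a charge of -0.46 e on O6 at the transition state.

Now the energy. The setting, unless another is named: electronic energy, ωB97M-V/def2-TZVP//B3LYP-D3(BJ)/def2-SVP, the gas phase, with a barrier measured from the minimum at the reactant end of the path. The climb comes out as a barrier of 4.4 kcal/mol in electronic energy above the minimum at the reactant end of the path at ωB97M-V/def2-TZVP//B3LYP-D3(BJ)/def2-SVP in the gas phase. What does a solvent continuum do to that climb? Going from the gas phase to the SMD (solvation model based on density) continuum model of acetonitrile at B3LYP-D3(BJ)/def2-SVP, in electronic energy, raises the barrier, counted from the reactant at its lowest located minimum, by 1.7 kcal/mol. One question remains, the end of the step. The calculation closes the path with a -42.7 kcal/mol reaction energy in electronic energy between the minima at the two ends of the path at ωB97M-V/def2-TZVP//B3LYP-D3(BJ)/def2-SVP in the gas phase.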